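The bonds that have to be made and broken are read from the labelled reaction `Cl[B-:1](Cl)([CH2:2][CH:4]=[CH2:7])[N+:6](C1CC1)=[CH2:8]>>Cl[B:1](Cl)[N:6](C1CC1)[CH2:8][CH2:7][CH:4]=[CH2:2]`. The step drawn here, read from left to right, is a transfer of the allyl group from boron to the imine carbon within the adduct of an allylborane with an imine, over a ring of six, giving an aminoborane.

The reactant, `[CH2:7]=[CH:4][CH2:2][B-:1](Cl)(Cl)[N+:6](=[CH2:8])C1CC1`, is one overall neutral molecule with two formal charges, a minus on the boron atom B1 and a plus on the nitrogen atom N6, and these two atoms are bonded to each other. The product, `[CH2:2]=[CH:4][CH2:7][CH2:8][N:6]([B:1](Cl)Cl)C1CC1`, is also one molecule, and it is drawn with no formal charge. C7-C8 is the new bond: it joins the terminal alkene carbon C7 of the allyl group to the methylene carbon C8 of the imine unit. C2-B1 breaks, and this detaches the opposite end of the allyl group from boron. Three further bonds are drawn with a changed order. N6-C8, a double bond in the reactant, drops to a single bond. C7-C4 also drops to a single bond, and C4-C2 rises to a double bond. The four carbons C8, C7, C4 and C2 then form an open chain on N6, ending in a terminal alkene. The substituents at the reacting atoms are two chlorine atoms on B1 and a cyclopropyl group on N6. C8 is an unsubstituted methylene carbon in the reactant, and C4 carries one hydrogen. In the product, B1 is three-coordinate.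

The class is one in which one molecule becomes another; a reaction energy here is the product side's energy less the reactant side's, taken between the reactant and the product, each at its lowest located minimum; the level is B3LYP-D3(BJ)/def2-SVP in the gas phase, for geometries and harmonic frequencies too. In electronic energy the reaction energy is -23.9 kcal/mol, with zero-point energy -22.4 kcal/mol: this step's correction comes to +1.5 kcal/mol. Zero-point energy is what vibrations hold even at absolute zero, and the correction is its change from the reactant side to the product side; the number of molecules stays the same, so no free motion is traded for vibration: the correction comes from vibrations that have grown stiffer or softer. Leaving the class aside and counting all 17,607 computed steps in which one molecule becomes another, none larger than 26 non-hydrogen atoms, the median of the corrections is 0.0 kcal/mol and four in five fall between -0.9 kcal/mol and +1.9 kcal/mol; for a step whose class is not counted, that gives the rule by the count of molecules: the electronic reaction energy as it stands, margin 1.9 kcal/mol. The 192 steps counted for this class have their median correction at +1.8 kcal/mol, and four in five of the corrections lie between +1.5 kcal/mol and +2.1 kcal/mol; the step told here stands at the lower end of that range. The reaction energy with zero-point energy of a further step of this class is estimated as its electronic reaction energy plus 1.8 kcal/mol, the margin being 0.3 kcal/mol, that range's farthest reach from its median, which covers at least four in five of the counted steps; such a margin covers the correction alone and says nothing of how accurate either reaction energy is. On this step the rule by the count of molecules adds nothing: -23.9 kcal/mol against -22.4 kcal/mol computed, 1.5 kcal/mol apart, inside the count's margin of 1.9 kcal/mol. The class's rule yields -23.9 kcal/mol plus 1.8 kcal/mol, that is -22.1 kcal/mol, and leaves 0.3 kcal/mol to the computed -22.4 kcal/mol: inside the class's margin of 0.3 kcal/mol; of the two the class's rule lands nearer.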